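Look at the drawn step: `C[S@:2](=O)[O:7][CH2:9][C:3](c1cccnc1)=[CH2:4]>>C[S@@:2](=O)([CH2:4][C:3](c1cccnc1)=[CH2:9])=[O:7]`. What sits where? S2 carries a methyl group and a second oxygen, O7 links it to the methylene carbon C9, and C9 stands on C3, which also carries the methylene end C4. C4-S2 forms and C9-O7 breaks. C3-C9 and S2-O7 rise to double bonds, and C4-C3 drops to a single bond. You can trace a ring of five atoms through S2, O7, C9, C3 and C4 at the transition state.

What differs between the two members? The group on C3. Here it is a 3-pyridyl ring, and in `[CH2:4]=[C:3]([CH2:9][O:7][S@@:2](C)=O)[Si](C)(C)C` it is a trimethylsilyl group. Is C3 itself a reacting atom? C4 gets the new bond to sulfur and C9 gives up its bond to oxygen; C3 stands next to both.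

What would you expect from the structures alone? The forecaster reasoned that the flat pyridyl ring would stay conjugated with the allyl unit along the path. It thought the methyl groups on silicon would press against the approaching sulfur. It expected no compensating electronic help from silicon. The forecaster concluded that the 3-pyridyl member would have the lower barrier, and it judged how wide the gap would be.

Unless something else is named, an energy here is an electronic energy at ωB97M-V/def2-TZVP on geometries from B3LYP-D3(BJ)/def2-SVP in the gas phase, and a barrier is counted from the reactant at its lowest located minimum. The blind forecast that the 3-pyridyl member would have the lower barrier does not hold: the barrier in electronic energy above the reactant at its lowest located minimum at ωB97M-V/def2-TZVP//B3LYP-D3(BJ)/def2-SVP in the gas phase for the 3-pyridyl member, 35.7 kcal/mol, is higher than that for the trimethylsilyl member, 34.6 kcal/mol. On the width of the gap, the blind forecast of 2.0 kcal/mol for the gap by which the 3-pyridyl member would lie below the other, both barriers taken in electronic energy above the reactant at its lowest located minimum at ωB97M-V/def2-TZVP//B3LYP-D3(BJ)/def2-SVP in the gas phase, came out 3.1 kcal/mol too large. In the calculation, the barrier in electronic energy above the reactant at its lowest located minimum at ωB97M-V/def2-TZVP//B3LYP-D3(BJ)/def2-SVP in the gas phase of the 3-pyridyl member lies 1.1 kcal/mol above that of the trimethylsilyl member.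

Now turn to the two transition states. By bond order is meant the Wiberg bond order in the IAO basis, at B3LYP-D3(BJ)/def2-SVP. Which bond do you ask about to begin with? Take C9-O7, the bond that breaks. Here C9-O7 at the transition state of the trimethylsilyl member, 2.10 Å, is longer than that bond at the transition state of the 3-pyridyl member, 2.06 Å. And the forming bond, C4-S2? The two members are about the same in the C4-S2 distance, the mean share of their change in bond order that the two forming and breaking bonds have made and the synchronicity, all at the transition state.

How do the two bonds stand within each member? C9-O7 is further along than C4-S2 at the transition state of the 3-pyridyl member, and at the transition state of the trimethylsilyl member, C4-S2 is less advanced than C9-O7. Where on the path do these saddle points lie? The transition state is central in both members.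

Where does the step end? The reaction energy in electronic energy between the separate, relaxed molecules of the two sides at ωB97M-V/def2-TZVP//B3LYP-D3(BJ)/def2-SVP in the gas phase for the 3-pyridyl member, -11.6 kcal/mol, is higher than that for the trimethylsilyl member, -12.7 kcal/mol.

Finally, the level that gave the geometries: the barrier in electronic energy above the reactant at its lowest located minimum at B3LYP-D3(BJ)/def2-SVP in the gas phase for the 3-pyridyl member, 35.7 kcal/mol, is higher than that for the trimethylsilyl member, 33.7 kcal/mol.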